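The forecaster's first thought on seeing `C[OH:2]` and `[H]/N=[CH:3]/[C:4](=C)C` was that this should be a four-centre exchange. It pictured a ring of O2, H2, C3 and C4 at the transition state. The forecaster reasoned that a ring of this kind, with a carbon-carbon bond among the breaking ones, would give poor orbital overlap, so it expected a barrier above that of an ordinary pericyclic addition. The forecaster thought that the groups would help only a little. It reasoned that the imine nitrogen next to C3 could take up some developing charge, and that the methanol oxygen should be a reasonable nucleophile toward C4. Against that, the forecaster argued that splitting the imine from the alkene would cost their conjugation, so the step should come out roughly thermoneutral to somewhat unfavourable. From that balance it expected a central transition state. It also guessed a length for the stretched carbon-carbon bond and a length for the new carbon-oxygen bond.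

What I can read off the drawing myself, for later. The whole reaction is `C[OH:2].[H]/N=[CH:3]/[C:4](=C)C>>C=[C:4](C)[O:2]C.N=[CH2:3]`. O2-H2 breaks and C4-C3 breaks. H2-C3 forms and O2-C4 forms. The products are `C=[C:4](C)[O:2]C`, which keeps the methylene and methyl groups on C4 and now carries the methoxy group there, and `[CH2:3]=N`, where C3 has picked up H2. The reacting atoms form a ring of four atoms at the transition state.

The energies are electronic energies at B3LYP-D3/TZVP in the gas phase, each side as the set optimised it, each molecule on its own: the energies and the saddle point come from the RGD1 data set, which assigned the saddle point to this reaction with a trained classifier and reports no path followed from it at a DFT level. Ours are the bond orders (Wiberg, IAO basis) and the IAO charges, at B3LYP-D3(BJ)/def2-SVP on the set's geometries.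

Geometry of the saddle point, heavy atoms to begin with. The optimised structure has an O2-C4 distance of 1.63 Å at the transition state. On that carbon-oxygen contact, the forecast of 1.95 Å for O2-C4 came out 0.32 Å too long. The bond between the two carbons of the ring comes next, and the calculation finds a C4-C3 distance of 1.83 Å. The forecast of 2.10 Å for C4-C3 came out 0.27 Å too long. The hydrogen sits between its two partners, with an O2-H2 distance of 1.17 Å and an H2-C3 distance of 1.47 Å.

Bond orders for the same picture. For the two forming bonds, the bond order of O2-C4 at the transition state, 0.66, is larger than that of H2-C3, 0.32. For the two breaking bonds, the bond order of C4-C3 at the transition state, 0.57, is larger than that of O2-H2, 0.47.

These become shares once each bond is set against its own change between reactant and product. Forming pair: O2-C4 stands at 63% of its change in bond order at the transition state, and H2-C3 stands at 34% of its change in bond order. At the transition state, O2-C4 is further along than H2-C3. Breaking pair: O2-H2 stands at 46% of its change in bond order at the transition state, and C4-C3 stands at 46% of its change in bond order. Over the whole ring, the four forming and breaking bonds have made 47% of their change in bond order on average. As for where the saddle point sits between the two sides, the blind forecast that the transition state would be central holds: the saddle point is central.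

Energies close these notes. Between the two sides the computed result is a reaction energy of 11.8 kcal/mol. For the way back there is a 79.9 kcal/mol reverse barrier above the separate products. In the forward direction the climb comes out as a 91.7 kcal/mol barrier above the separate reactants. Here the blind forecast of 56.0 kcal/mol for the barrier came out 35.7 kcal/mol too low.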